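For `c1(ccccc1)CC/[CH:4]=[CH:6]/C(c1c(C)cccc1C)=O.[CH:5]1=[CH:7]C[CH:8]=[CH:1]1.N(c1c(Nc2ccccc2)c(=O)c1=O)c1ccccc1>>c1ccc(c(C(=O)[C@H:6]2[C@H:7]3[CH:5]=[CH:1][C@@H:8]([C@@H:4]2CCc2ccccc2)C3)c1C)C.c1ccccc1Nc1c(Nc2ccccc2)c(c1=O)=O`, how large is the barrier, and how long are the two new bonds at the saddle point?

The forecaster thought that the five-membered ring diene would add across the carbon-carbon double bond of the enone in a single step. The forecaster was given the structures, the bonds that change, the method and what was asked, and no number. The drawing shows a Diels-Alder reaction of an unsaturated carbonyl compound with a squaramide beside it.

The forecaster reasoned that the squaramide would play no covalent role. It expected the two nitrogen-hydrogen groups of the squaramide to bind the ketone oxygen, and it reasoned that this binding would draw electron density from the alkene. The forecaster argued that the ortho methyl groups should force the dimethylphenyl ring almost perpendicular to the carbonyl. The forecaster concluded that the carbonyl would then stay free to conjugate with the alkene.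

Now to the two new bonds you asked about. The forecaster reasoned that polarisation would make C4 the electrophilic end. It expected the diene terminus C8 to attack that carbon first. It expected C4-C8 to be clearly shorter than C6-C7 in the transition state. The forecaster argued that activation by the squaramide would widen that difference. The forecaster thought that the phenethyl group on C4 would push the other way, so that C4-C8 should not become extremely short.

The forecaster reasoned from a plain open-chain enone with cyclopentadiene to reach its barrier. It expected the substituent on C4 to raise that barrier slightly, and it expected the binding of the squaramide to lower it more strongly.

Let us turn to the calculation, and read the drawing carefully beforehand. In the substrate C6-C4 is the alkene bond, with C6 attached to the ketone carbon. In the cyclopentadiene C8-C1 and C5-C7 are double bonds, with the single bond C1-C5 between them. In the product C4-C8 and C6-C7 are new bonds, C6-C4, C8-C1 and C5-C7 drop to single bonds, and C1-C5 becomes double.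

Values are gas-phase electronic energy, counted from the reactant-side minimum; at the start of the path the molecules lie together as a single complex. Behind the geometries and energies stands a neural network potential, OrbMol v2. The potential imitates ωB97M-V/def2-TZVPD. Geometries and energies both include a correction from a small network trained on like steps at the potential's target DFT level.

The transition state has a C4-C8 separation of 2.07 Å at the saddle point. The guess of 2.11 Å for C4-C8 ended up 0.04 Å too long. The same saddle point has C6-C7 measuring 2.42 Å in the transition structure. The forecast of 2.58 Å for C6-C7 came out 0.16 Å too long.

Next, the bonds in terms of their order. Wiberg bond orders come from GFN2-xTB. The two new bonds at the saddle point carry a bond order of 0.39 for C4-C8 in the transition state and a bond order of 0.20 for C6-C7. The alkene bond of the substrate comes with a bond order of 1.43 for C6-C4. The diene carbons show a bond order of 1.44 for C8-C1, a bond order of 1.37 for C1-C5 and a bond order of 1.54 for C5-C7. The product has C4-C8 of length 1.56 Å at the product end of the path and a C6-C7 distance of 1.58 Å in the path's last minimum.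

That leaves the energies. The step as a whole comes with a -16.5 kcal/mol reaction energy between the two end minima, the products staying together as one complex. For the height you asked about, the calculation finds a barrier of 21.3 kcal/mol. The blind forecast of 15.0 kcal/mol for the barrier proved 6.3 kcal/mol too low. A single conformer and arrangement of the partners was followed, and a lower one is not ruled out. The drawing leaves out a hydrogen bond from a hydrogen on nitrogen of the diphenylsquaramide to a carbonyl oxygen (two bonds from C6), present at all three points. A hydrogen bond that is not drawn joins another hydrogen on nitrogen of the diphenylsquaramide to a carbonyl oxygen (two bonds from C6) at all three points. The carbonyl group on the alkene lies under the diene (endo), and the other approach is not told here.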